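The groups on and next to the reacting atoms can be read off the reaction as drawn, `C=[C:4](N)[N:6](C)[CH2:7][N:1](C)C>>C[N:6]=[CH2:7].C=[C:4](N)[N:1](C)C`. The steps of one class all share one pattern of changing bonds between the same elements; in this step a carbon-nitrogen bond forms, two carbon-nitrogen bonds break and a carbon-nitrogen single bond becomes a double bond; the members are steps that start from one molecule, taken from a public data set and computed anew. Of a structure only the changing bonds, and which of them have an atom in common, decide on membership; 10 non-hydrogen atoms is the largest member's size. The reactant is one open chain with three nitrogen atoms. C4 is an alkene carbon: its double bond runs to a terminal methylene group, and it also carries a primary amino group and N6. N6 is a tertiary nitrogen, bonded to a methyl group, to C4 and to C7. C7 is a methylene carbon and the only link between N6 and N1. N1 is a tertiary nitrogen that carries two methyl groups beside C7. Along the chain, N6 and C7 stand between C4 and N1. In this step, N1-C4 forms, while N6-C4 and C7-N1 break. C7-N6 rises to a double bond. At the saddle point, N1, C4, N6 and C7 form a ring of four atoms. One molecule gives two. The imine `[CH2:7]=[N:6]C` holds the new double bond, with N6 bearing its methyl group and C7 as a methylene end. In `C=[C:4](N)[N:1](C)C`, the new bond puts N1 on C4, which now bears a dimethylamino group in place of N6. Gas phase, electronic energies, barriers from the minimum at the reactant end of the path; the geometries come from B3LYP-D3(BJ)/def2-SVP. From B3LYP/def2-SVP to B3LYP-D3(BJ)/def2-SVP this step's barrier goes from 67.8 kcal/mol to 66.1 kcal/mol: by -1.7 kcal/mol. That move has a median of -0.7 kcal/mol in its class (162 steps computed alike) and runs from -1.6 kcal/mol to +0.2 kcal/mol in eight of ten: this step lies under the lower end of that span. The class's median move, -0.7 kcal/mol, is smaller than the allowance, so it is the allowance that counts; for a next step of this class computed alike, add the class's median to its barrier at B3LYP/def2-SVP and allow 0.9 kcal/mol either way for the barrier at B3LYP-D3(BJ)/def2-SVP: in the class itself that held for eight of ten or more of the steps. If nothing is added, this step's barrier at B3LYP/def2-SVP is 1.7 kcal/mol off the one at B3LYP-D3(BJ)/def2-SVP; with the median added the sum reads 67.1 kcal/mol and misses by 1.0 kcal/mol: outside the allowance. The 162 steps counted include this step.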